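Read from the drawn reaction `c1coc([C:3](/[CH:1]=[CH:5]\[CH:8]=[CH2:6])=[CH2:7])c1>>c1coc([C:3]2=[CH:1][CH:5]=[CH:8][CH2:6][CH2:7]2)c1`, the reactant carries one substituent on its reacting chain: a furan ring, joined to C3 through the ring carbon next to the oxygen. C3 bears two further groups. One is a terminal methylene group, C7, held by a double bond; the other is C1, held by a single bond. C1 and C5 share a double bond, and C3 and C8 stand cis across it. C8 in turn bears the second terminal methylene group, C6, by a double bond. C1, C5 and C8 each carry one hydrogen, while C6 and C7 carry two each. The chain C7, C3, C1, C5, C8, C6 is thus an open run of six carbons with three alternating double bonds, a hexatriene whose one substituent stands on C3. The furan ring lies outside this run: none of its atoms is labelled, and none of its bonds changes.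

The product is `[CH:5]1=[CH:8][CH2:6][CH2:7][C:3](c2ccco2)=[CH:1]1`. In it C6 and C7 are bonded, so the open chain has become a ring of six carbon atoms. One bond forms, C6-C7, and no bond breaks. C3-C7, C6-C8 and C5-C1 each drop to a single bond. C1-C3 and C8-C5 each rise to a double bond. The three double bonds of the chain have thus become two, both inside the new ring, and C6 and C7 are now neighbouring methylene groups. The furan ring stays on C3, which is now a ring carbon bonded to C7 and doubly bonded to C1. How high is the saddle point between these two structures?

Energies are electronic, at B3LYP-D3(BJ)/def2-SVP; the barrier is counted from the minimum at the reactant end of the path; each number in a solvent rests on single points at the gas-phase geometries and is set against the gas phase; 0.5 kcal/mol or less counts as about the same. The calculation gives a barrier of 16.7 kcal/mol in the gas phase for this ring closure. In acetonitrile the conductor-like model lowers the barrier by 0.2 kcal/mol and SMD lowers it by 0.7 kcal/mol: the first counts as about the same as in the gas phase. In toluene the conductor-like model lowers the barrier by 0.1 kcal/mol and SMD lowers it by 0.6 kcal/mol: the first counts as about the same as in the gas phase. In the conductor-like model the barrier comes out about the same in acetonitrile and in toluene: 0.1 kcal/mol apart. Charges are IAO charges. The labelled atoms are the six carbons of the chain as drawn, C1, C3, C5, C6, C7 and C8, and at them C6-C7 forms, C3-C7, C6-C8 and C5-C1 drop to single bonds, and C1-C3 and C8-C5 rise to double bonds. At the transition state the labelled atoms bear about as much charge, signs aside, as at the reactant end of the path. Take 100 steps computed alike whose labelled atoms bear about as much charge, signs aside, at the transition state: acetonitrile in the conductor-like model lowers the barrier in 51 of them, leaves it about the same in 33 and raises it in 16; this step is among the 33 with about the same barrier; in SMD acetonitrile lowers this step's barrier.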